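Let us put `C=[C:1](C)[CH2:7][NH:3][C:8](C)=O` on the board and read it slowly. C1 is an alkene carbon: it carries a terminal methylene group through its double bond, a methyl group, and the methylene carbon C7. C7 is bonded to the nitrogen N3, which bears one hydrogen. N3 in turn is bonded to the carbonyl carbon C8, and C8 holds its oxygen and a methyl group. So we have an amide whose nitrogen is tied to a methallyl group.

Now the products, `[NH:3]=[CH2:7]` and `C=[C:1](C)[C:8](C)=O`. The fragment made of C7 and N3 leaves as an imine, and the acetyl carbon C8 ends up on C1. Reading the two sides against each other, C8-C1 forms, C7-C1 breaks and N3-C8 breaks. The bond C7-N3 is drawn single in the reactant and double in the imine, so it rises to a double bond. The four atoms C1, C7, N3 and C8 are the ones that react, and at the transition state they form a ring of four atoms.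

What do we want to know? How high is the barrier for such an exchange? Where on the path does the transition state lie? And what do the lengths and bond orders of the three bonds look like on either side of it?

Two conventions before any number goes up. On energies, what follows is electronic energy at B3LYP-D3(BJ)/def2-SVP in the gas phase wherever nothing else is named, with each barrier counted from the minimum at the reactant end of the path. On bonding, by bond order is meant the Wiberg bond order in the IAO basis.

We start on the reactant side and look at the distance between C8 and C1, and beside it at the two bonds that have to go. In the calculation, 25% into the stretch of the path in which the bonds change, the electronic energy at B3LYP-D3(BJ)/def2-SVP in the gas phase stands at 66.6 kcal/mol above the minimum at the reactant end of the path; C8-C1 is 2.14 Å long (bond order 0.12), C7-C1 is 1.76 Å long (0.86), N3-C8 is 1.52 Å long (0.91).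

The next thing to settle is the position of the top. The transition state comes at 50% of the stretch of the path in which the bonds change. Put in terms of bonding, judged by how far the bond changes have come, the transition state is central. As for the course of events, along the path the bonds change in one stage.

How does each of the three bonds pass through the middle of its own change? For the new bond, C8-C1 reaches half of its change at 48% of the stretch of the path in which the bonds change. For the two that break, C7-C1 reaches half of its change at 45% of that stretch, and N3-C8 reaches half of its change at 51% of that stretch.

Now we go over to the product side and look at the same three distances again, with an eye on what still connects the imine fragment to the rest of the molecule. There, 76% into the stretch of the path in which the bonds change, the electronic energy at B3LYP-D3(BJ)/def2-SVP in the gas phase stands at 76.6 kcal/mol above the minimum at the reactant end of the path; C8-C1 is 1.65 Å long (bond order 0.85), C7-C1 is 2.27 Å long (0.10), N3-C8 is 1.96 Å long (0.24).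

That leaves the height of the saddle point itself. The path's own geometry level yields a barrier of 98.4 kcal/mol in electronic energy above the minimum at the reactant end of the path at B3LYP-D3(BJ)/def2-SVP in the gas phase. A single-point energy on the same geometries gives a barrier of 99.7 kcal/mol in electronic energy above the minimum at the reactant end of the path at ωB97M-V/def2-TZVP//B3LYP-D3(BJ)/def2-SVP in the gas phase.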